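What stands at the reacting atoms can be read straight from the drawing: `CC(C)O[C:2](=[O:9])[CH:4]=[C:1]=[O:8].C=C[CH:10]=[O:6]>>C=C[C@@H:10]1[O:9][C:2](OC(C)C)=[CH:4][C:1](=[O:8])[O:6]1`. The step drawn here, read from left to right, is a [4+2] cycloaddition of an alpha-oxoketene with a carbonyl compound to a 1,3-dioxin-4-one.

One molecule, `CC(C)O[C:2](=[O:9])[CH:4]=[C:1]=[O:8]`, is built around C4, which bears one hydrogen and links two carbons that each carry oxygen. On one side of C4 stands C1, the ketene carbon, doubly bound to C4 and to O8. On the other side stands C2, the carbon of an isopropyl ester, with O9 as its carbonyl oxygen and an isopropoxy group as its other substituent. The other molecule, `C=C[CH:10]=[O:6]`, is acrolein: its aldehyde carbon C10 bears one hydrogen, the carbonyl oxygen O6 and a vinyl group.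

The two molecules are joined at two places. The ester oxygen O9 bonds to the aldehyde carbon, and O9-C10 is a new bond. The aldehyde oxygen O6 bonds to the ketene carbon, and C1-O6 is the other new bond. No bond is drawn as breaking. In the same step, O9-C2 drops to a single bond, C10-O6 drops to a single bond, C4-C1 drops to a single bond, and C2-C4 rises to a double bond.

What is new in the product is a six-membered ring, running C10, O9, C2, C4, C1, O6. C10 now stands between two ring oxygens and still bears its hydrogen and vinyl group. C2 bears the isopropoxy group on the ring double bond, and C1 is a ring carbonyl carbon bearing O8.

On geometries from B3LYP-D3(BJ)/def2-SVP throughout: electronic energies in the gas phase, with barriers from the separated molecules. 8.4 kcal/mol at B3LYP/def2-SVP, 2.5 kcal/mol at B3LYP-D3(BJ)/def2-SVP: this step's barrier moves by -5.9 kcal/mol between the two. Over 67 steps of the class, computed alike, that change has a median of -6.0 kcal/mol; its middle eight tenths run from -7.6 kcal/mol to -4.9 kcal/mol: this step lies inside that span. What to allow for on a next step of this class computed alike: 1.6 kcal/mol around the barrier at B3LYP/def2-SVP with the class's median added, as in eight of ten or more of these steps. For this step too the sum came within the allowance: 2.4 kcal/mol, 0.1 kcal/mol from its barrier at B3LYP-D3(BJ)/def2-SVP; with nothing added the two barriers lie 5.9 kcal/mol apart; this step is one of the 67 steps counted.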